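Which bonds have to be made and broken to get from one side to the other in `C1CC1[N+:3](=[CH2:2])[O-:7].CC(=O)[C:5]#[CH:9]>>CC(=O)[C:5]1=[CH:9][O:7][N:3](C2CC2)[CH2:2]1`?

Two bonds have to be made, C2-C5 and O7-C9, and two multiple bonds give up part of their order: C2-N3 drops to a single bond and C5-C9 drops to a double bond. As drawn, from left to right, this step is a 1,3-dipolar cycloaddition of a nitrone to an alkyne.

Take the left side one molecule at a time. The nitrone `[CH2:2]=[N+:3]([O-:7])C1CC1` has a three-atom chain of C2, N3 and O7. C2 is a methylene end, doubly bonded to N3, which carries the formal positive charge and a cyclopropyl ring, while O7 carries the formal negative charge. The alkyne `[CH:9]#[C:5]C(C)=O` is also a ketone: its acetyl group stands on C5, one end of the triple bond, and C9, the other end, bears a hydrogen. The right side is a single neutral molecule, `CC(=O)[C:5]1=[CH:9][O:7][N:3](C2CC2)[CH2:2]1`, a five-membered ring in which the formal charges on N3 and O7 are gone. C2 now has the acetyl-bearing carbon as a neighbour, and O7 has the carbon that bears the hydrogen.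

A single level serves throughout, B3LYP-D3(BJ)/def2-SVP in the gas phase, for geometries and harmonic frequencies too; throughout this class two molecules become one; the two reaction energies told here are taken between the separate, relaxed molecules of the two sides, as the product side's energy less the reactant side's; free energies are for ideal gases at 298.15 K, each species at 1 atm. In electronic energy the reaction energy is -58.6 kcal/mol, in free energy -41.7 kcal/mol: this step's correction comes to +16.9 kcal/mol. Two molecules end as one, so free motion has turned into vibration: the entropy term alone comes to +13.6 kcal/mol; the remaining +3.3 kcal/mol of the correction comes from zero-point energy and thermal enthalpy. Whatever the class, over 22,021 computed steps in which two molecules become one, the largest with 28 non-hydrogen atoms, +18.1 kcal/mol is the median correction, and from +16.1 kcal/mol to +19.7 kcal/mol lie four in five; where no class is known, add 18.1 kcal/mol to the electronic reaction energy and keep a margin of 2.0 kcal/mol. The margin is too narrow for some kinds of joining, though, whose correction is only about 15 kcal/mol. Among 422 counted steps of this class the median correction is +16.9 kcal/mol; +15.4 kcal/mol to +18.3 kcal/mol holds four in five; the step told here stands inside that range. For a further step of the class: add 16.9 kcal/mol to its electronic reaction energy to obtain the one in free energy; margin 1.5 kcal/mol, as far as that range reaches from the median; the two margins come from how far the corrections scatter; the error of the level itself is in neither. For this step the coarser estimate is -40.5 kcal/mol, the computed value -41.7 kcal/mol: 1.2 kcal/mol away, inside the coarser rule's margin of 2.0 kcal/mol. With the class's median, -58.6 kcal/mol plus 16.9 kcal/mol, the estimate for this step, -41.7 kcal/mol, meets the computed value to the tenth; on this step the class's rule is the closer of the two.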